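Bonds to make and break come straight off the labels of `COC[Se:5]C.Clc1ccc([C:4](=[O:8])[O:9][OH:1])cc1>>COC[Se@@:5](C)=[O:1].Clc1ccc([C:4]([OH:8])=[O:9])cc1`. The step drawn here, read from left to right, is an oxidation of a selenide to the selenoxide by a peracid.

New on the product side: Se5-O1 and H1-O8. Gone from it: O1-H1 and O1-O9. Now the molecules, left side: the selenide has Se5 bonded to two carbons, one a methyl carbon, the other the methylene carbon of a methoxymethyl group, whose ether oxygen stands one atom away from Se5. The peracid is a benzene ring with chlorine on one ring carbon and, para to it, the group built on C4. C4 carries O8 through a double bond and O9 through a single bond. From O9 the chain runs on to O1, and O1 ends it with H1. O1 has just those two neighbours, O9 and H1.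

Right side: the selenoxide has three neighbours on Se5, namely the same two carbons plus O1, drawn with a double bond, and the drawing gives Se5 a defined configuration. The other product is the carboxylic acid with the same para chlorine. O1 passes from O9 to Se5, and H1 passes from O1 to O8. At C4, the C4-O8 bond drops to a single bond, with O8 now the hydroxyl oxygen of the acid. The O9-C4 bond rises to a double bond, with O9 now the carbonyl oxygen. Every species is drawn neutral, with no formal charges.

Electronic energies in the gas phase are used throughout; reaction energies are differences between the separate, relaxed molecules of the two sides; only the level of the energy changes: the geometries are those of B3LYP-D3(BJ)/def2-SVP. This step's reaction energy is -23.8 kcal/mol at B3LYP-D3(BJ)/def2-SVP and -30.8 kcal/mol at B3LYP-D3(BJ)/def2-TZVP: the reaction energy shifts by -7.0 kcal/mol. Within the class, over 36 counted steps, the median shift is -7.0 kcal/mol, with eight of ten between -7.6 kcal/mol and -5.9 kcal/mol; among those counted, this step lies inside that span. For a further step in this class, take 7.0 kcal/mol off its reaction energy at B3LYP-D3(BJ)/def2-SVP to estimate the one at B3LYP-D3(BJ)/def2-TZVP, usually to within 1.1 kcal/mol (how far the span above reaches from its median); it is the shift's spread that the margin measures: how near either level comes to the true value is another matter. Worked on this step, -23.8 kcal/mol less 7.0 kcal/mol makes -30.8 kcal/mol: the value at B3LYP-D3(BJ)/def2-TZVP, to the tenth.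

How often such an estimate holds was counted on some computed cases of the class; for further cases it may hold less often.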